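`CC(=O)c1cc[c:5]([S@@+:6]([CH2-:9])[CH2:1][CH3:4])cc1`

Note to self, start at sulfur. S6 carries three carbons as drawn: C5 of a benzene ring, the methylene carbon C9, and C1 of an ethyl group. S6 bears the formal positive charge and its neighbour C9 the formal negative charge. The ring has an acetyl group para to S6. In the ethyl group, C1 is the methylene carbon on sulfur and C4 is the methyl carbon, with H4 as one of its three hydrogens. The reaction as drawn: `CC(=O)c1cc[c:5]([S@@+:6]([CH2-:9])[CH2:1][CH3:4])cc1>>CC(=O)c1cc[c:5]([S:6][CH3:9])cc1.[CH2:1]=[CH2:4]`

As drawn, from left to right, this step is an alpha',beta elimination of a free sulfonium ylide over five centres, the ylide carbon taking the beta hydrogen, giving an alkene and a sulfide.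

Left side: one molecule, the ylide `[CH2-:9][S@@+:6]([CH2:1][CH3:4])[c:5]1ccc(C(C)=O)cc1`, with a stereo mark on S6. Right side: two molecules, the sulfide `[CH3:9][S:6][c:5]1ccc(C(C)=O)cc1` and ethene, `[CH2:1]=[CH2:4]`. Neither has a formal charge. The new bond is H4-C9: H4 passes from C4 to C9, and C9 ends up as a methyl carbon on S6. Two bonds are gone, H4-C4 and C1-S6. The two ethyl carbons leave sulfur as one molecule, and C1-C4 rises to a double bond. S6 in the sulfide has two carbon partners, C5 and C9, and the drawing carries no stereo mark there.

The energies are electronic, in the gas phase; reaction energies are differences between the separate, relaxed molecules of the two sides; both levels are run on one set of geometries, from B3LYP-D3(BJ)/def2-SVP. The reaction energy of this step is -37.5 kcal/mol at B3LYP/def2-SVP, -31.0 kcal/mol at B3LYP-D3(BJ)/def2-SVP: the reaction energy shifts by +6.5 kcal/mol. Among the 62 steps counted for this class, the shift has its median at +7.5 kcal/mol; +5.4 kcal/mol to +10.6 kcal/mol holds eight of ten; not among those counted, this step lies inside that span. For a further step in this class, the class's rule gives that step's reaction energy at B3LYP-D3(BJ)/def2-SVP as the one at B3LYP/def2-SVP plus 7.5 kcal/mol; 3.1 kcal/mol is the margin (how far that span reaches from its median); the margin is on the shift between the two levels alone, not on how accurate either level is. Applied to this step, the rule turns -37.5 kcal/mol into -30.0 kcal/mol (plus 7.5 kcal/mol), where B3LYP-D3(BJ)/def2-SVP gives -31.0 kcal/mol, a gap of 1.0 kcal/mol, inside the margin; taken over unchanged, the value at B3LYP/def2-SVP would lie 6.5 kcal/mol from the one at B3LYP-D3(BJ)/def2-SVP.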